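The step is drawn as `c1coc(/[C:4](=[CH:6]\CCC[CH:5]=[CH2:3])[CH:7]=[CH2:2])c1>>c1coc([C:4]2=[CH:7][CH2:2][CH2:3][C@@H:5]3CCC[C@@H:6]32)c1`. A furan ring sits on C4, which is double-bonded to C6 and single-bonded to C7. C7 is double-bonded to the methylene end C2. C6 carries a chain of three methylene groups, and that chain ends at C5, which is double-bonded to the methylene end C3.

Which bonds must change? Two bonds form, C6-C5 and C2-C3. C4-C7 rises to a double bond, while C6-C4, C7-C2 and C5-C3 each drop to a single bond. The product is a six-membered ring fused to a five-membered ring, and the furan ring stays attached to it. As drawn, from left to right, this step is an intramolecular Diels-Alder reaction. At the saddle point the ring fusion is cis.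

What would one expect from these structures alone? The forecaster reasoned that the furan ring would lend the diene some electron richness. The forecaster argued that the unactivated terminal alkene would offer no electronic push-pull. The forecaster reasoned that the tether would hold the two partners near each other. The forecaster expected a conformational cost from coiling the tether. The forecaster judged the barrier typical of an unactivated diene and alkene closing within one molecule. The forecaster reasoned that trading two pi bonds for two sigma bonds would be strongly downhill. The forecaster expected the lost diene conjugation to moderate that release.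

How high is the barrier? For what comes next, the level is ωB97M-V/def2-TZVP//B3LYP-D3(BJ)/def2-SVP in the gas phase, the energies are given in electronic energy and a barrier is counted from the reactant at its lowest located minimum, unless something else is named. The saddle point stands at a barrier of 27.7 kcal/mol above the reactant at its lowest located minimum, in electronic energy at ωB97M-V/def2-TZVP//B3LYP-D3(BJ)/def2-SVP in the gas phase. On this height, the blind forecast of 27.0 kcal/mol for the barrier in electronic energy above the reactant at its lowest located minimum at ωB97M-V/def2-TZVP//B3LYP-D3(BJ)/def2-SVP in the gas phase proved 0.7 kcal/mol too low, which counts as a hit.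

What does the kind of energy do to that figure? Zero-point energy is the vibrational energy that a molecule keeps even in its lowest state. With it included, the saddle point has a barrier of 28.4 kcal/mol above the reactant at its lowest located minimum, in electronic energy with zero-point energy at ωB97M-V/def2-TZVP//B3LYP-D3(BJ)/def2-SVP in the gas phase. Next comes a barrier of 27.1 kcal/mol above the reactant at its lowest located minimum, in enthalpy at ωB97M-V/def2-TZVP//B3LYP-D3(BJ)/def2-SVP in the gas phase. Free energy brings a barrier of 31.0 kcal/mol above the reactant at its lowest located minimum, in free energy (harmonic, 1 atm) at ωB97M-V/def2-TZVP//B3LYP-D3(BJ)/def2-SVP in the gas phase. Treating the low modes gives a barrier of 30.2 kcal/mol above the reactant at its lowest located minimum, in free energy (low modes after Grimme, 1 atm) at ωB97M-V/def2-TZVP//B3LYP-D3(BJ)/def2-SVP in the gas phase. At the other standard state stand a barrier of 31.0 kcal/mol above the reactant at its lowest located minimum, in free energy (harmonic, 1 M) at ωB97M-V/def2-TZVP//B3LYP-D3(BJ)/def2-SVP in the gas phase and a barrier of 30.2 kcal/mol above the reactant at its lowest located minimum, in free energy (low modes after Grimme, 1 M) at ωB97M-V/def2-TZVP//B3LYP-D3(BJ)/def2-SVP in the gas phase.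

What does the level do on the same geometries? With the saddle point and the minima on both sides kept as optimised at B3LYP-D3(BJ)/def2-SVP, the barrier in electronic energy above the reactant at its lowest located minimum in the gas phase comes to 22.7 kcal/mol at B3LYP-D3(BJ)/def2-SVP, 28.2 kcal/mol at B3LYP/6-31G(d), 25.3 kcal/mol at B3LYP-D3(BJ)/def2-TZVP, 29.0 kcal/mol at ωB97X-D/def2-TZVP and 27.7 kcal/mol at ωB97M-V/def2-TZVP. Three shifts belong to that series. Set against B3LYP-D3(BJ)/def2-SVP, B3LYP/6-31G(d)//B3LYP-D3(BJ)/def2-SVP raises the barrier, counted from the reactant at its lowest located minimum, by 5.5 kcal/mol; both barriers are in electronic energy in the gas phase. In the same way, set against B3LYP-D3(BJ)/def2-SVP, B3LYP-D3(BJ)/def2-TZVP//B3LYP-D3(BJ)/def2-SVP raises the barrier, counted from the reactant at its lowest located minimum, by 2.6 kcal/mol; both barriers are in electronic energy in the gas phase. The third comparison runs alike: set against B3LYP-D3(BJ)/def2-SVP, ωB97X-D/def2-TZVP//B3LYP-D3(BJ)/def2-SVP raises the barrier, counted from the reactant at its lowest located minimum, by 6.3 kcal/mol; both barriers are in electronic energy in the gas phase.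

Where does the step lead? The step has a reaction energy that comes to -35.5 kcal/mol between the minima at the two ends of the path, in electronic energy at ωB97M-V/def2-TZVP//B3LYP-D3(BJ)/def2-SVP in the gas phase. It also shows a reaction energy that comes to -32.1 kcal/mol between the minima at the two ends of the path, in electronic energy at B3LYP-D3(BJ)/def2-SVP in the gas phase. The calculation records a reaction energy that comes to -41.7 kcal/mol between the reactant and the product, each at its lowest located minimum, in electronic energy at ωB97M-V/def2-TZVP//B3LYP-D3(BJ)/def2-SVP in the gas phase. The blind forecast of -39.0 kcal/mol for the reaction energy in electronic energy between the reactant and the product, each at its lowest located minimum at ωB97M-V/def2-TZVP//B3LYP-D3(BJ)/def2-SVP in the gas phase proved 2.7 kcal/mol too high.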